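The structures of `[F:6][C:5][F:3].CCO[C:7]#[C:9]CC>>CCO[C:7]1=[C:9](CC)[C@:5]1([F:6])[F:3]` show two fluorine atoms, F3 and F6, on C5, and no further group on that carbon. In the partner, an ethoxy group stands on C7 through its oxygen and an ethyl group stands on C9, so the two carbons of the triple bond carry different groups. C5 has no hydrogen, and both fluorine atoms stay on it in the drawing. C5-C9 and C5-C7 are the new bonds. The product holds a three-membered ring, and a double bond is drawn between its two ethers' and ethyl's carbons, C7 and C9.

The step drawn here, read from left to right, is an addition of a singlet carbene to an alkyne (a cyclopropene forms).

How high is the barrier of this step? How far does that number move from one kind of energy to the next? And what does the choice of a standard state do to it? All of these questions concern one and the same saddle point, and the answers differ in what is counted, step by step.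

For the starting convention, unless something else is named, an energy here is an electronic energy at ωB97M-V/def2-TZVP on geometries from B3LYP-D3(BJ)/def2-SVP in the gas phase, and a barrier is counted from the separated molecules. On that footing, the calculation places the step at a barrier of 3.7 kcal/mol in electronic energy above the separated molecules at ωB97M-V/def2-TZVP//B3LYP-D3(BJ)/def2-SVP in the gas phase.

The first term to enter is zero-point energy. Zero-point energy is the vibrational energy that a molecule keeps even at absolute zero. With that term included, the step shows a barrier of 4.7 kcal/mol in electronic energy with zero-point energy above the separated molecules at ωB97M-V/def2-TZVP//B3LYP-D3(BJ)/def2-SVP in the gas phase.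

Enthalpy is the next kind of energy, and here the step has a barrier of 4.2 kcal/mol in enthalpy above the separated molecules at ωB97M-V/def2-TZVP//B3LYP-D3(BJ)/def2-SVP in the gas phase. Seen as a shift, going from electronic energy to enthalpy at B3LYP-D3(BJ)/def2-SVP in the gas phase moves the barrier, counted from the separated molecules, by 0.5 kcal/mol, which counts as about the same.

Free energy comes next, and the harmonic treatment yields a barrier of 17.0 kcal/mol in free energy (harmonic, 1 atm) above the separated molecules at ωB97M-V/def2-TZVP//B3LYP-D3(BJ)/def2-SVP in the gas phase. As a shift, going from electronic energy to free energy (harmonic, 1 atm) at B3LYP-D3(BJ)/def2-SVP in the gas phase raises the barrier, counted from the separated molecules, by 13.3 kcal/mol.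

The treatment of low modes is a further choice. With it, the step has a barrier of 17.1 kcal/mol in free energy (low modes after Grimme, 1 atm) above the separated molecules at ωB97M-V/def2-TZVP//B3LYP-D3(BJ)/def2-SVP in the gas phase. The corresponding shift is this: going from electronic energy to free energy (low modes after Grimme, 1 atm) at B3LYP-D3(BJ)/def2-SVP in the gas phase raises the barrier, counted from the separated molecules, by 13.4 kcal/mol.

The standard state is the remaining choice. For the harmonic treatment, the calculation now arrives at a barrier of 15.1 kcal/mol in free energy (harmonic, 1 M) above the separated molecules at ωB97M-V/def2-TZVP//B3LYP-D3(BJ)/def2-SVP in the gas phase. In terms of the shift, going from electronic energy to free energy (harmonic, 1 M) at B3LYP-D3(BJ)/def2-SVP in the gas phase raises the barrier, counted from the separated molecules, by 11.4 kcal/mol.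

The same change of standard state applies to the treatment of low modes. Here the step shows a barrier of 15.2 kcal/mol in free energy (low modes after Grimme, 1 M) above the separated molecules at ωB97M-V/def2-TZVP//B3LYP-D3(BJ)/def2-SVP in the gas phase. Counted as a shift, going from electronic energy to free energy (low modes after Grimme, 1 M) at B3LYP-D3(BJ)/def2-SVP in the gas phase raises the barrier, counted from the separated molecules, by 11.5 kcal/mol.

What remains is where the step leads. The path ends with a reaction energy of -58.6 kcal/mol in electronic energy between the minima at the two ends of the path at B3LYP-D3(BJ)/def2-SVP in the gas phase. It also has a reaction energy of -55.7 kcal/mol in electronic energy between the minima at the two ends of the path at ωB97M-V/def2-TZVP//B3LYP-D3(BJ)/def2-SVP in the gas phase.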